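In `C[N:8](C[CH:4](O)[OH:6])[CH:10]=[O:2]>>C[N:8](C[C:4](O)=[O:6])[CH2:10][OH:2]` the bonds to be made are C10-H4 and O2-H6, and the bonds to be broken are C4-H4 and O6-H6.

The steps of one class all share one pattern of changing bonds between the same elements; in this step a carbon-hydrogen bond forms, a hydrogen-oxygen bond forms, a carbon-hydrogen bond breaks, a hydrogen-oxygen bond breaks, a carbon-oxygen single bond becomes a double bond and a carbon-oxygen double bond becomes a single bond; the members are steps that start from one molecule, taken from two public data sets and computed anew. The sorting looks at the changing bonds and at which of them share an atom, at nothing beyond in the molecule; the members hold up to 10 non-hydrogen atoms.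

What is the reactant? It is one open-chain molecule with two reacting ends. One end is a formamide: N8 carries a methyl group, a methylene group and the formyl carbon C10, and C10 bears one hydrogen and a double bond to O2. The other end lies one methylene group away from N8: C4 bears the oxygen O6 with its hydrogen H6, a second hydroxyl group and the hydrogen H4.

What becomes of the two carbon-oxygen bonds at these ends? C4-O6 rises to a double bond, and C10-O2 drops to a single bond.

How do the reacting atoms stand at the saddle point? C4, H4, C10, O2, H6 and O6 form a six-membered ring there, and N8 lies outside it.

What is new in the product? C4 is now the carbon of a carboxylic acid group, with O6 as its carbonyl oxygen. N8 now carries a hydroxymethyl group, whose carbon C10 holds the former H4 and whose oxygen O2 holds the former H6.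

B3LYP-D3(BJ)/def2-SVP, gas phase, for energies, geometries and harmonic frequencies alike; in this class one molecule passes through the saddle point, and both barriers count from the minimum at the reactant end of the path. The zero-point energy is the vibrational energy left at absolute zero; the saddle point's share less the starting point's is added to the electronic barrier. This step's barrier goes from 52.1 kcal/mol in electronic energy to 47.8 kcal/mol with zero-point energy: by -4.3 kcal/mol. Four in five of 76 counted steps of the class show a correction from -5.1 kcal/mol to -3.3 kcal/mol, median -4.2 kcal/mol; this step's correction lies inside that range. For a further step of the class: its electronic barrier less 4.2 kcal/mol, margin 0.9 kcal/mol: enough in at least four of five counted steps. Here: 47.9 kcal/mol with the median correction, 47.8 kcal/mol by the calculation: 0.1 kcal/mol apart, inside the margin.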